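`CO[C@H:8]1[C:7](=O)[CH:1]=[C:3]1CC(C)C`

Bonds to account for: C7-C8 breaks, C7-C1 rises to a double bond, C3-C8 rises to a double bond, and C1-C3 drops to a single bond. Nothing forms between atoms that start out unbonded, and nothing enters from outside: one molecule goes in, one molecule comes out.

The reactant is a ketone whose carbonyl carbon is part of a four-membered ring of carbons, and that ring also holds one carbon-carbon double bond. Labelled, the reactant is `CO[C@H:8]1[C:7](=O)[CH:1]=[C:3]1CC(C)C`. Going round the ring: C7 is the carbonyl carbon, bonded to C8 and C1. C1 carries one hydrogen and is double-bonded to C3. C3 carries the isobutyl group, attached through its methylene carbon, and is bonded to C8. C8 carries the methoxy group and one hydrogen, and it is the molecule's one stereocentre. So the methoxy group stands next to the carbonyl carbon on one side and next to the isobutyl-bearing carbon on the other.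

The product, `CO/[CH:8]=[C:3](\CC(C)C)[CH:1]=[C:7]=O`, is an open chain with no ring left, and its backbone runs C7, C1, C3, C8. Each group stays on its carbon. The carbonyl oxygen is still on C7, which is now the central carbon of a ketene. C1 keeps its hydrogen and links the ketene to C3. C3 keeps the isobutyl group. C8 keeps the methoxy group and its hydrogen, now at the far end of the chain, and it is no stereocentre any more. As drawn, the methoxy and isobutyl groups are cis across the new alkene.

For this reaction's class there is a card, counted over 42 reactions that we computed ourselves; as drawn, each is an electrocyclic ring opening of a cyclobutenone to a vinylketene, and each has a path that joins its two ends; all of them have an alkyl group as their varied group. A barrier counts from the minimum at the reactant end of the path; all energies are electronic, at ωB97M-V/def2-TZVP//B3LYP-D3(BJ)/def2-SVP in the gas phase. The card's barriers have a median of 29.1 kcal/mol; eight of ten lie between 25.0 kcal/mol and 33.3 kcal/mol. As an estimate for a member left out, the median of the others has a mean absolute error of 2.5 kcal/mol; for 48% of the members it lies within two kcal/mol. Left out in its turn, this reaction is given 29.1 kcal/mol. Its calculated barrier is 24.0 kcal/mol. This barrier lies under the lower end of the span in which eight of ten of the card's barriers lie. At 5.1 kcal/mol too high, the estimate's miss is larger than the card's mean error of 2.5 kcal/mol. At the saddle point, for C7-C8 eight of ten of the card's reactions have 2.09 Å to 2.19 Å, the card estimates 2.12 Å, and the calculation gives 2.08 Å. By how far its bonds have changed, this is a central transition state.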